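How high is the barrier to turning the amide link in this molecule? The drawing answers with a long chain of rings: `COc1ccc(-c2c[s:2][c:6]([NH:4][C:7](=[O:1])[CH2:3][S:8]c3nc(-c4ccc(Br)cc4)c(-c4ccc(Br)cc4)n[n:9]3)n2)cc1`. At the centre, the amide carbon C7 carries O1 and the methylene carbon C3, and N4 carries H4 and C6 of a thiazole ring. That ring holds S2 next to C6 and bears a methoxyphenyl group at its far side. From C3 the thioether sulfur S8 runs out to a triazine ring, whose carbon bonded to S8 is also bonded to N9, and bromophenyl groups sit on adjacent carbons of that ring. The moving part is C7-N4. No bond forms or breaks: this is a rotation about the carbon-nitrogen bond of an N-aryl amide. The side of O1 is held by C6 in the form it leaves and by H4 in the form it reaches. The numbers come from OrbMol v2, a neural network potential.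

Before any figure existed, the forecaster read the start as the usual extended secondary amide, with the thiazole beside the carbonyl oxygen and H4 pointing toward the methylene side. It judged this form especially comfortable, for S2 can make an attractive contact with O1 while the ring stays coplanar with the amide. It also let H4 reach back along the flexible thioether arm to N9 in a weak internal hydrogen bond. The end form, it reasoned, gives up both contacts and pushes the thiazole against C3, adding crowding on top of what a simple amide pays for this change. For the barrier it looked to the broken conjugation between nitrogen and carbonyl, and it argued that the electron-poor thiazole already draws on the lone pair of N4, which weakens that conjugation and places the cost below that of an alkyl amide. It then added a little for the internal contacts lost from the start. At the saddle it pictured C7-N4 giving up its partial double-bond character while stopping short of a full single bond.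

The calculation puts figures on each of these judgements, beginning with the energy. The measure is electronic energy in the gas phase, the zero the start. The path crosses a 21.6 kcal/mol barrier, with 18.6 kcal/mol for the reverse step. Only one starting conformer was followed. The step ends 3.0 kcal/mol above its start. On the barrier the forecaster said 16.0 kcal/mol, which is 5.6 kcal/mol too low, and on end minus start the forecaster said 6.0 kcal/mol, which is 3.0 kcal/mol too high.

The geometry begins at the moving bond itself. C7-N4 moves from 1.36 Å through 1.45 Å at the transition state to 1.38 Å. The guess for the axis at the saddle point, 1.43 Å, lay 0.02 Å too short. The sum of the three bond angles at N4 moves from 359° through about 340° at the transition state to 357°. A second saddle point, with the pyramid at nitrogen inverted, was not sought. The dihedral angle O1-C7-N4-H4 moves from about -175° through 56° at the transition state to about 10°, and the dihedral angle O1-C7-N4-C6 moves from about -5° through -70° at the transition state to about 170°. At the transition state both groups on N4 lean toward O1, one on each face of the carbonyl plane. The thioether arm lets the contact with the triazine ring be followed along the path. At the transition state H4···N9 comes to 3.5 Å; it is 2.0 Å in the form it leaves and 3.7 Å in the form it reaches. The groups beyond the amide take part. A turn about C6-N4 comes with the motion: the departure from flat about C6-N4 moves from about 5° through about 40° at the transition state to about 90°. C7-C3 turns as well on the way: the torsion angle N4-C7-C3-S8 is about -80° in the form it leaves, -48° at the transition state and about 30° in the form it reaches. C7-C3 goes from 1.52 Å in the form it leaves to 1.51 Å at the transition state and to 1.52 Å in the form it reaches. The potential stands in for ωB97M-V/def2-TZVPD.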